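`CC(=O)O[C@@H:7]1[C:2](=O)[CH:5]=[C:6]1C`

Both reactions start from the same four-membered ring, made up of the carbonyl carbon C2, the ring carbon C5, the methyl-bearing carbon C6 and the carbon C7, which carries one hydrogen. In both, C2-C7 breaks and the ring opens. C2-C5 rises to a double bond, C6-C7 rises to a double bond, and C5-C6 drops to a single bond. C2 ends as the central carbon of a ketene, attached to an open chain. The methyl group on C6, the ketone at C2 and the hydrogen on C5 are common to both reactants. The one difference lies on C7, an atom that loses a bond: in `CC(=O)O[C@@H:7]1[C:2](=O)[CH:5]=[C:6]1C` it carries an acetoxy group, bonded through oxygen, and in `C[C:6]1=[CH:5][C:2](=O)[C@@H:7]1c1ccco1` a 2-furyl group, bonded through a ring carbon. The varied group therefore stands directly at one end of the bond that breaks. What does this exchange do to the barrier? How long is the breaking bond at each transition state, and what charge does each reacting carbon carry there? Where does each ring opening end? Barriers are counted from the minimum at the reactant end of the path; unless something else is named they are given in electronic energy, in the gas phase, at ωB97M-V/def2-TZVP//B3LYP-D3(BJ)/def2-SVP. From the 2-furyl member to the acetoxy member the barrier in electronic energy above the minimum at the reactant end of the path at ωB97M-V/def2-TZVP//B3LYP-D3(BJ)/def2-SVP in the gas phase goes up by 7.5 kcal/mol, from 29.6 kcal/mol to 37.1 kcal/mol. The two transition states come next. The change stands on C7, and the bond that breaks there is the one to look at now. In the calculation, C2-C7 at the transition state of the acetoxy member, 2.12 Å, is shorter than that bond at the transition state of the 2-furyl member, 2.16 Å. What charge does the atom carrying the group hold at this point? By bond order is meant the Wiberg bond order in the IAO basis, by charge the IAO charge, at B3LYP-D3(BJ)/def2-SVP. Here the charge on C7 at the transition state of the acetoxy member, -0.06 e, is more positive than that at the transition state of the 2-furyl member, -0.25 e. The other end of the breaking bond is C2, the carbonyl carbon, and this atom is the next to ask about. For this carbon, the charge on C2 at the transition state of the 2-furyl member, 0.41 e, and that at the transition state of the acetoxy member, 0.40 e, are about the same. How far along the path from reactant to product does each saddle point lie? The transition state of the acetoxy member is central, and the transition state of the 2-furyl member is late. The last question concerns the end of each path, the open-chain ketene. At the product end, the calculation places a reaction energy for the acetoxy member of -2.3 kcal/mol in electronic energy between the minima at the two ends of the path at ωB97M-V/def2-TZVP//B3LYP-D3(BJ)/def2-SVP in the gas phase. The companion reaction comes to a reaction energy for the 2-furyl member of -1.3 kcal/mol in electronic energy between the minima at the two ends of the path at ωB97M-V/def2-TZVP//B3LYP-D3(BJ)/def2-SVP in the gas phase. A second pair of barriers stands beside the first. One is a barrier of 33.7 kcal/mol in electronic energy above the minimum at the reactant end of the path at B3LYP-D3(BJ)/def2-SVP in the gas phase for the acetoxy member. The other is a barrier of 25.6 kcal/mol in electronic energy above the minimum at the reactant end of the path at B3LYP-D3(BJ)/def2-SVP in the gas phase for the 2-furyl member.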